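I look at the groups first. The reaction is `c1ccc([C:2]#[N+:4][CH2-:6])cc1.C/[CH:8]=[CH:9]\C(F)(F)F>>C[C@H:8]1[C:2](c2ccccc2)=[N:4][CH2:6][C@H:9]1C(F)(F)F`. C2 bears the phenyl ring and is triple-bonded to N4. N4 holds the formal positive charge. C6 is a methylene end with the formal negative charge. In the alkene, C8 bears a methyl group and C9 bears a trifluoromethyl group, and the two groups are cis. Two bonds must form, C2-C8 and C6-C9. The product is a five-membered ring. C2 and N4 are double-bonded in it, and the C8-C9 double bond has become a single bond.

As drawn, from left to right, this step is a 1,3-dipolar cycloaddition of a nitrile ylide to an alkene.

Now the forecast. The forecaster reasoned that the ylide would donate into the empty orbital of the alkene. It expected the trifluoromethyl group to lower that orbital and keep the intrinsic barrier low. It expected both new bonds to pay a penalty from the groups on C8 and C9. The forecaster reasoned that polarization alone should send C6 to C8, and that the drawn pairing would therefore carry a further penalty, but that premise is probably mistaken, as the nucleophilic end of such a nitrile ylide is usually C2. For the overall energy change, the forecaster expected a strongly negative value. It reasoned that two pi bonds would be traded for two new sigma bonds and a carbon-nitrogen double bond. It expected the loss of the ylide's stabilization to be small next to that gain.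

I need an energy now. The level is ωB97M-V/def2-TZVP//B3LYP-D3(BJ)/def2-SVP in the gas phase, the energies are given in electronic energy and a barrier is counted from the separated molecules, unless something else is named. For this saddle point the calculation gives a barrier of 2.2 kcal/mol at ωB97M-V/def2-TZVP//B3LYP-D3(BJ)/def2-SVP in the gas phase, in electronic energy, above the separated molecules. The blind forecast of 10.0 kcal/mol for the barrier in electronic energy above the separated molecules at ωB97M-V/def2-TZVP//B3LYP-D3(BJ)/def2-SVP in the gas phase came out 7.8 kcal/mol too high.

I take the kinds of energy one at a time. Next comes a barrier of 3.4 kcal/mol at ωB97M-V/def2-TZVP//B3LYP-D3(BJ)/def2-SVP in the gas phase, in electronic energy with zero-point energy, above the separated molecules. Then I reach a barrier of 3.0 kcal/mol at ωB97M-V/def2-TZVP//B3LYP-D3(BJ)/def2-SVP in the gas phase, in enthalpy, above the separated molecules.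

The free energy of activation is the difference in Gibbs free energy between the saddle point and the separated reactants in their standard state. The calculation puts the climb at a barrier of 16.8 kcal/mol at ωB97M-V/def2-TZVP//B3LYP-D3(BJ)/def2-SVP in the gas phase, in free energy (harmonic, 1 atm), above the separated molecules. At B3LYP-D3(BJ)/def2-SVP in the gas phase, free energy (harmonic, 1 atm) in place of electronic energy raises the barrier, counted from the separated molecules, by 14.6 kcal/mol. Treating the low modes separately leaves a barrier of 17.5 kcal/mol at ωB97M-V/def2-TZVP//B3LYP-D3(BJ)/def2-SVP in the gas phase, in free energy (low modes after Grimme, 1 atm), above the separated molecules. The standard state is my final choice. The harmonic treatment comes to a barrier of 14.9 kcal/mol at ωB97M-V/def2-TZVP//B3LYP-D3(BJ)/def2-SVP in the gas phase, in free energy (harmonic, 1 M), above the separated molecules. The low-mode treatment comes to a barrier of 15.6 kcal/mol at ωB97M-V/def2-TZVP//B3LYP-D3(BJ)/def2-SVP in the gas phase, in free energy (low modes after Grimme, 1 M), above the separated molecules.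

Where does the step lead? The path ends with a -73.6 kcal/mol reaction energy at ωB97M-V/def2-TZVP//B3LYP-D3(BJ)/def2-SVP in the gas phase, in electronic energy, between the minima at the two ends of the path. The geometry level has a -65.7 kcal/mol reaction energy at B3LYP-D3(BJ)/def2-SVP in the gas phase, in electronic energy, between the minima at the two ends of the path. The two sides also show a -79.9 kcal/mol reaction energy at ωB97M-V/def2-TZVP//B3LYP-D3(BJ)/def2-SVP in the gas phase, in electronic energy, between the separate, relaxed molecules of the two sides. The blind forecast of -52.0 kcal/mol for the reaction energy in electronic energy between the separate, relaxed molecules of the two sides at ωB97M-V/def2-TZVP//B3LYP-D3(BJ)/def2-SVP in the gas phase came out 27.9 kcal/mol too high.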